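Look at the reaction on the board, `COC[C:7](COC)=[S+:2][O-:5].C[C:8]#[C:6]Br>>COC[C:7]1(COC)[S:2][O:5][C:8](C)=[C:6]1Br`, and begin with what sits on the reacting atoms. What does C7 carry? Two identical arms, each a methoxymethyl group, so the atoms next to C7 are two methylene carbons, and each of these is joined to a methoxy oxygen. C7 bears no hydrogen. Besides those two arms it has its double bond to S2. S2 carries a formal positive charge and is joined to O5, which carries a formal negative charge and ends the chain. Now the second molecule, an alkyne. What sits on its two ends? C8 bears a methyl group, C6 bears a bromine atom, and a triple bond joins the two carbons.

The step drawn here, read from left to right, is a 1,3-dipolar cycloaddition of a sulfine (a thiocarbonyl oxide) to an alkyne.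

Which atoms meet, then? C7 of the sulfine meets C6, the carbon with the bromine, and O5 meets C8, the carbon with the methyl group. Two bonds form, C7-C6 and O5-C8. C7-S2 drops to a single bond. C6-C8 is drawn as a triple bond in the alkyne and as a double bond in the product. What becomes of the formal charges on S2 and O5? The product, `COC[C:7]1(COC)[S:2][O:5][C:8](C)=[C:6]1Br`, is drawn with none. Walk round its ring and you pass C7, S2, O5, C8 and C6, then come back to C7: a ring of five atoms, with sulfur and oxygen as neighbours. What has become of the groups? Each stays where it was. The bromine is still on C6, the methyl group is still on C8, and both methoxymethyl arms are still on C7. C7 now has four single bonds, to its two arms, to S2 and to C6. No bond to the bromine, to the methyl group or inside the arms changes. At the saddle point, the reacting atoms C7, C6, C8, O5 and S2 form a ring of five atoms.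

Counted from the complex of the two partners, the energies are electronic, at B3LYP-D3(BJ)/def2-SVP in the gas phase; how far a bond has come is measured by the share made of its change in Wiberg bond order from end to end of the path. 17.3 kcal/mol up to the saddle point, -58.0 kcal/mol from end to end of the path. The saddle point has C7-C6 at 2.30 Å (bond order 0.29) and O5-C8 at 2.20 Å (bond order 0.26). On the mean the two forming bonds have come 27% of their way at the saddle point; the 405 steps of its class computed alike show a median of 30%, eight of ten between 28% and 31%: this step lies at the lower edge of that span, within a point of its end. Of these steps the half with a reaction energy of -57.5 kcal/mol or under has its saddle points at a median of 29%, the other half at 30%: within a point of each other: in this class the two halves do not part; this step is of the more downhill half. Its class beside two others computed alike, in the order of their median reaction energies; each gives that median and the median of how far the bonds have come at the saddle points: this step's class, 405 steps: -57.5 kcal/mol, 30%; a [2+2] cycloaddition of two ketenes to a cyclobutane-1,3-dione, 68 steps: -27.8 kcal/mol, 39%; a [1,5]-sigmatropic hydrogen shift, 508 steps: -3.4 kcal/mol, 49%. A next step of this step's class has 2 points to allow for around the class's median: eight of ten or more of its steps keep within that. A basis as small as def2-SVP describes oxidised sulfur poorly. On the same geometries the more reliable ωB97M-V/def2-TZVP gives this step a barrier of 24.4 kcal/mol and a reaction energy of -50.7 kcal/mol. At ωB97M-V/def2-TZVP the median reaction energy for this step's class would be about -50 kcal/mol in place of -57.5 kcal/mol.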